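Bonds to track in `C[N+:7](C)([CH2:3][CH3:6])[CH-:9][c:1]1ncco1>>[CH2:6]=[CH2:3].C[N:7](C)[CH2:9][c:1]1ncco1`: H6-C9 forms, H6-C6 breaks, C3-N7 breaks. The step drawn here, read from left to right, is an alpha',beta elimination of a free ammonium ylide over five centres, the ylide carbon taking the beta hydrogen, giving an alkene and a tertiary amine. Left side first, one molecule, the ylide `[CH3:6][CH2:3][N+:7](C)(C)[CH-:9][c:1]1ncco1`. N7 carries the formal positive charge and four carbon substituents: two methyl groups, the ethyl group and C9. In the ethyl group, C3 is the methylene bonded to N7, and C6 is the methyl end, holding H6 and two other hydrogens. C9 carries the formal negative charge and one hydrogen, and it is bonded to N7 and C1. C1 belongs to an oxazole, a five-membered ring; it stands between the ring nitrogen and the ring oxygen, and the remaining two ring atoms are carbons with one hydrogen each. Right side, two molecules. One is ethene, `[CH2:6]=[CH2:3]`, built from C3 and C6, each with two hydrogens; C6-C3 rises to a double bond. The other is the amine `C[N:7](C)[CH2:9][c:1]1ncco1`, in which N7 is neutral and has three carbon substituents: its two methyl groups and C9. C9 is a neutral methylene here, with the former H6 and its original hydrogen, bonded to the ring at C1. Electronic energies in the gas phase are used throughout; a reaction energy is the difference between the separate, relaxed molecules of the two sides; the geometries come from B3LYP-D3(BJ)/def2-SVP and stay the same at both levels. From B3LYP/def2-SVP to B3LYP-D3(BJ)/def2-SVP this step's reaction energy goes from -20.2 kcal/mol to -13.0 kcal/mol, a shift of +7.2 kcal/mol. In this class, with 34 steps counted, the median shift is +7.7 kcal/mol and eight of ten fall between +6.8 kcal/mol and +7.9 kcal/mol; among those counted, this step lies inside that span. With a further step of this class in hand, the class's rule gives its reaction energy at B3LYP-D3(BJ)/def2-SVP as the one at B3LYP/def2-SVP plus 7.7 kcal/mol, usually to within 0.9 kcal/mol (how far the span above reaches from its median); it is the shift's spread that the margin measures: how near either level comes to the true value is another matter. This step by the rule: -20.2 kcal/mol plus 7.7 kcal/mol comes to -12.5 kcal/mol, where B3LYP-D3(BJ)/def2-SVP gives -13.0 kcal/mol, a gap of 0.5 kcal/mol, inside the margin.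

How often such an estimate holds was counted on some computed cases of the class; for further cases it may hold less often.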